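`C[C@@H:1]1[C:5](=O)[CH2:9][CH2:2]1`

A methyl group on C1, a carbonyl oxygen on C5 and methylene groups at C2 and C9: that is what you read off the drawing, `C[C@@H:1]1[C:5](=O)[CH2:9][CH2:2]1>>C[CH:1]=[C:5]=O.[CH2:9]=[CH2:2]`. The steps of one class all share one pattern of changing bonds between the same elements; in this step two carbon-carbon bonds break and two carbon-carbon single bonds become double bonds; the members are steps that start from one molecule, taken from two public data sets and computed anew. The class takes in which changing bonds share an atom and leaves out all else in a structure; in size the members go up to 10 non-hydrogen atoms.

What is the starting molecule? You are looking at a cyclobutanone, a four-membered carbon ring that holds a ketone. Go round that ring and you meet C1, C5, C9 and C2, and then C1 again. The methyl group stands right next to the carbonyl carbon, on C1, which also carries one hydrogen and is a stereocentre as drawn. Which ring bonds are lost? C1-C2 breaks, and C5-C9 breaks; these two lie opposite each other in the ring. At the saddle point, the reacting atoms form a ring of four atoms. And what do you get? You get two molecules. In ethylene, C2 and C9 are joined by a new double bond, and each is a methylene end. In methylketene, the new double bond joins C1 to C5: C1 bears the methyl group and one hydrogen and is a stereocentre no more, and C5 bears the oxygen.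

Geometries from B3LYP-D3(BJ)/def2-SVP; on them electronic energies in the gas phase, barriers from the minimum at the reactant end of the path. From M06-2X/def2-TZVP to ωB97M-V/def2-TZVP this step's barrier goes from 53.0 kcal/mol to 55.5 kcal/mol: by +2.5 kcal/mol. The 67 steps of its class computed alike show +2.1 kcal/mol in the median for that change, eight of ten between -0.6 kcal/mol and +3.0 kcal/mol: this step lies inside that span. The class moves by +2.1 kcal/mol in the median, by less than its allowance; on a single step the median may help or not; what carries over to a next step computed alike is the barrier at M06-2X/def2-TZVP plus the class's median, with an allowance of 2.7 kcal/mol, as an estimate of the barrier at ωB97M-V/def2-TZVP: in the class itself that held for eight of ten or more of the steps. This step's own two misses: 2.5 kcal/mol with nothing added, 0.4 kcal/mol with the median added (55.1 kcal/mol against 55.5 kcal/mol); the second is within the allowance. This step is one of the 67 steps counted.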